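Faced with `C(CC[N:3]([C@](c1ccc(cc1)Cl)(c1c(cccc1)Cl)c1cccnc1)CC(C)C)[CH2:7][Br:1]>>c1cc(ccc1[C@@](c1cccnc1)([N+:3]1(CCC[CH2:7]1)CC(C)C)c1ccccc1Cl)Cl.[Br-:1]`, the forecaster thought first of charge. What happens here is a ring closure in which an amine expels bromide from its own chain. Two bonds change: N3-C7 forms and C7-Br1 breaks. N3 bears an isobutyl group, the four-carbon chain that ends in C7, and a carbon that carries two chlorophenyl rings and a pyridine ring. The reactant is neutral. The product is a five-membered ring with a positive formal charge on N3, and bromide leaves as an anion.

The forecaster reasoned that parting a cation from a bromide ion in the gas phase should be costly. It expected a late and strongly polarized transition state, with the carbon-bromine bond well stretched. The forecaster argued that the tether should assist the attack on C7. It reasoned that the nitrogen should resist the four-coordinate environment of a quaternary centre, since it would bear an isobutyl group and a carbon with three rings. That resistance was thought to raise the barrier and to leave the new N3-C7 contact somewhat long. The forecaster thought the chlorophenyl and pyridyl rings would slightly reduce the donor strength of the nitrogen. It assumed that the large polarizable framework would offset part of the cost of separating the charges. It judged that the help of the tether and the cost at the nitrogen would partly cancel in the barrier.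

Both energies and geometries were taken from OrbMol v2, which is a neural network potential. Barriers count from the minimum at the start of the path, in gas-phase electronic energy.

The calculated step carries a 36.4 kcal/mol barrier. The blind guess of 25.0 kcal/mol for the barrier proved 11.4 kcal/mol too low. The ring closure as drawn has a reaction energy of 16.3 kcal/mol, from one end of the path to the other, the products staying together as an ion pair. The path was traced from one initial conformer.

Now the geometry of the two changing bonds. The bond orders are of Wiberg's kind, computed with GFN2-xTB. The calculation assigns C7-Br1 with a bond order of 0.48 in the transition state and N3-C7 with a bond order of 0.38.

For the leaving group, the optimised structures give C7-Br1 of length 1.95 Å in the path's first minimum and a C7-Br1 distance of 2.59 Å in the transition state. The forecast of 2.60 Å for C7-Br1 turned out 0.01 Å too long. The new bond appears with an N3-C7 length of 1.53 Å at the product end and an N3-C7 distance of 2.00 Å at the transition state. The guess of 2.05 Å for N3-C7 ended up 0.05 Å too long. The potential imitates ωB97M-V in def2-TZVPD. The uphill reaction energy belongs to the gas phase. A polar solvent stabilises the ammonium and bromide ions, and there such a ring closure runs downhill.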